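The dimethylcarbamoyl member is drawn as `CN(C)C(=O)[N-:5]/[N+:4](C)=[N:6]/C.C[C:7]#[CH:1]>>CN(C)C(=O)[N:5]1[N:4](C)[N:6](C)[CH:1]=[C:7]1C`, and the 2-fluorophenyl member is drawn as `C/[N:6]=[N+:4](\C)[N-:5]c1ccccc1F.C[C:7]#[CH:1]>>C[N:6]1[N:4](C)[N:5](c2ccccc2F)[C:7](C)=[CH:1]1`. As drawn, from left to right, either reaction is a 1,3-dipolar cycloaddition of an azimine to an alkyne.

The single change between the two structures is the group on N5: a dimethylcarbamoyl group in the dimethylcarbamoyl member and a 2-fluorophenyl group in the 2-fluorophenyl member. The azimine in each is an open chain of three nitrogen atoms, N6, N4 and N5, with a methyl group on N6 and another on N4. N4, in the middle, bears the formal positive charge. N5, at one end, bears the formal negative charge, and N6, at the other end, is joined to N4 by a double bond. The partner in each is propyne: C1 is the terminal alkyne carbon and holds a hydrogen, while C7 is the internal alkyne carbon and holds a methyl group. Two bonds form, N6-C1 and N5-C7, and no bond breaks. N6-N4 drops to a single bond, and the C1-C7 triple bond becomes a double bond. The changed group therefore stands directly on an atom that gains a bond. In the dimethylcarbamoyl member, N5 is bound to a carbonyl carbon that carries a dimethylamino group. In the 2-fluorophenyl member, N5 is bound to a benzene ring carbon, and the fluorine stands on the adjacent ring carbon. Each product is a neutral five-membered ring with the sequence N5, N4, N6, C1, C7.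

Which barrier is the lower is said only for gaps over 1.0 kcal/mol; the level and the medium stay the same throughout: B3LYP-D3(BJ)/def2-SVP, in the gas phase; either member's barrier starts from the separated molecules; both kinds of energy rest on the geometries computed at B3LYP-D3(BJ)/def2-SVP, and the harmonic frequencies are computed there too; the free energies are for 298.15 K, each molecule taken as an ideal gas at 1 atm; at the saddle point the two molecules move as one: of two molecules' translation and rotation only one molecule's is left, and the free energy counts that loss where the electronic energy does not. For the dimethylcarbamoyl member the barrier in electronic energy is 10.9 kcal/mol, for the 2-fluorophenyl member it is 12.6 kcal/mol; the gap is 1.7 kcal/mol, and the lower barrier is the dimethylcarbamoyl member's. The dimethylcarbamoyl member's barrier stands at 25.0 kcal/mol and the 2-fluorophenyl member's at 25.4 kcal/mol in free energy, a gap of 0.4 kcal/mol: too close to call. With the change of the kind of energy the dimethylcarbamoyl member's barrier moves by +14.1 kcal/mol and the 2-fluorophenyl member's by +12.8 kcal/mol; the gap between the two, counted as the 2-fluorophenyl member's barrier less the dimethylcarbamoyl member's, changes from +1.7 kcal/mol to +0.4 kcal/mol, by 1.3 kcal/mol. Among 532 counted pairs that 359 reactions of the class form, a gap moves by 0.5 kcal/mol in the median where a barrier moves by 13.1 kcal/mol (sizes alone), and by 1.0 kcal/mol or less in eight pairs of ten; counted over the 355 pairs whose gap is called in electronic energy: the same order in free energy in 315, the other order in 1, too close to call in 39; this pair is among those counted. If a further pair of this class is in question, carry the gap over from electronic energy to free energy unchanged and allow 1.0 kcal/mol, which covers eight cases of ten; a barrier by itself moves by 13.1 kcal/mol in the median, at least twice as far as a gap (0.5 kcal/mol); the 1.0 kcal/mol comes from the spread of the gaps' moves and holds nothing of the error of the harmonic treatment. With 1.3 kcal/mol, the move of this pair's gap lies beyond the 1.0 kcal/mol that eight of ten keep; the dimethylcarbamoyl member has the lower barrier in electronic energy; in free energy the two are too close to call.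

How often such an estimate holds was counted on some computed cases of the class; for further cases it may hold less often.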